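The question is how high the barrier of the step `C/[CH:6]=[S+:9]/[O-:2].CC(C)(C)[C:1]#[CH:5]>>CC(C)(C)[C:1]1=[CH:5][O:2][S:9][C@@H:6]1C` stands and what its transition state looks like.

The forecaster saw the structures, the bonds that change, the level, the medium and what was asked; it reasoned with no number of the calculation in view.

As drawn, from left to right, this step is a 1,3-dipolar cycloaddition of a sulfine (a thiocarbonyl oxide) to an alkyne.

Partner A is `C/[CH:6]=[S+:9]/[O-:2]`, which bears O2, C6 and S9, and partner B is `[CH:5]#[C:1]C(C)(C)C`, which bears C1 and C5.

The drawing can be read directly. In partner A, S9 stands between C6 and O2, and C6 carries a methyl group. In partner B, the triple bond joins C1, which bears the tert-butyl group, to the terminal carbon C5. Two bonds form, C6-C1 and O2-C5, and they close a ring of five atoms. C6-S9 drops to a single bond and C1-C5 drops to a double bond.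

The forecaster reasoned that the formally negative O2 would be the more nucleophilic end and would reach for C5. It argued that C5 would be the more accessible alkyne carbon. It reasoned that C6-C1 would join two substituted carbons, and that this distance would stay the longer of the two at the transition state. The forecaster judged the sulfine a moderate dipole and the unactivated alkyne a sluggish component. It thought that neither side would give a strong electronic push, and that the tert-butyl group would add cost in the approach of C6 to C1. The forecaster inferred its figure for the barrier from these points. It reasoned that a strongly exothermic reaction should have a transition state that is not late. It concluded that the partly formed bonds would make the transition state central.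

The geometry of the saddle point is the first thing to settle. The optimised structure has C6-C1 measuring 2.38 Å at the transition state.

The forecast of 2.35 Å for C6-C1 is 0.03 Å shorter than the calculated value and counts as a hit.

The bond on the oxygen side appears with O2-C5 measuring 2.03 Å.

The forecast of 2.05 Å for O2-C5 is 0.02 Å longer than the calculated value and counts as a hit.

In the finished ring, the calculation has C6-C1 measuring 1.53 Å at the product end of the path and O2-C5 measuring 1.36 Å.

How far have the bonds come at the saddle point? The bond orders are of Wiberg's kind, in the IAO basis and the charges are IAO charges, at B3LYP-D3(BJ)/def2-SVP. The bond order of C6-C1 at the transition state, 0.31, and that of O2-C5, 0.35, are about the same. The bonds that the partners bring with them stand at a C6-S9 bond order of 1.36 at the transition state, a C1-C5 bond order of 2.47 and an S9-O2 bond order of 1.14. On average the two forming bonds stand at 31% of their change in bond order. At the transition state, C6-C1 and O2-C5 are about equally far along. The path runs in one stage.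

The blind forecast that the transition state would be central does not hold: the transition state is early.

The charges on the two alkyne carbons are the next item. The terminal carbon has -0.25 e on C5 at the reactant end of the path, and the saddle point has -0.13 e on C5 at the transition state. Its neighbour has -0.05 e on C1 at the reactant end of the path, and the saddle point has -0.11 e on C1 at the transition state.

Energies come once the geometry is in place. Barriers are counted from the separated molecules; unless something else is named they are given in electronic energy, in the gas phase, at ωB97M-V/def2-TZVP//B3LYP-D3(BJ)/def2-SVP. The frontier orbitals of the two molecules are the place to begin. Partner A has the HOMO of partner A at -6.7 eV at B3LYP-D3(BJ)/def2-SVP and the LUMO of partner A at -2.0 eV at B3LYP-D3(BJ)/def2-SVP. Partner B has the HOMO of partner B at -7.3 eV at B3LYP-D3(BJ)/def2-SVP and the LUMO of partner B at 1.3 eV at B3LYP-D3(BJ)/def2-SVP. The gap from the HOMO of partner B to the LUMO of partner A at B3LYP-D3(BJ)/def2-SVP, 5.3 eV, is smaller than the gap from the HOMO of partner A to the LUMO of partner B at B3LYP-D3(BJ)/def2-SVP, 8.1 eV.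

Each partner then pays to reach its saddle-point shape. The electronic distortion energy of partner A at B3LYP-D3(BJ)/def2-SVP in the gas phase, 11.2 kcal/mol, is smaller than that of partner B, 14.4 kcal/mol. Against this cost stands an electronic interaction energy of -10.5 kcal/mol between the two distorted partners at the transition state at B3LYP-D3(BJ)/def2-SVP in the gas phase. The 11.2 kcal/mol of electronic energy to distort partner A, the 14.4 kcal/mol of electronic energy to distort partner B and the electronic interaction energy of -10.5 kcal/mol between them add up to the barrier of 15.1 kcal/mol in electronic energy above the separated molecules at B3LYP-D3(BJ)/def2-SVP in the gas phase.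

Over the whole step, the calculation gives a -48.0 kcal/mol reaction energy in electronic energy between the separate, relaxed molecules of the two sides at ωB97M-V/def2-TZVP//B3LYP-D3(BJ)/def2-SVP in the gas phase.

The remaining question is the height of the barrier across the methods. The barrier in electronic energy above the separated molecules in the gas phase, always with the saddle point and the minima on both sides as optimised at B3LYP-D3(BJ)/def2-SVP, comes to 15.1 kcal/mol at B3LYP-D3(BJ)/def2-SVP, 23.2 kcal/mol at B3LYP-D3(BJ)/def2-TZVP, 20.6 kcal/mol at M06-2X/6-311+G(d,p), 14.9 kcal/mol at PBE0-D3(BJ)/def2-SVP and 25.9 kcal/mol at ωB97M-V/def2-TZVP.

The blind forecast of 20.0 kcal/mol for the barrier in electronic energy above the separated molecules at ωB97M-V/def2-TZVP//B3LYP-D3(BJ)/def2-SVP in the gas phase lies 5.9 kcal/mol under the calculated value.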